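Here are the two reactions, each with its reacting atoms numbered: `[H]/N=[CH:13]\[C:6](N)=[C:12](\N)[N:4](N)N>>N[C:6]#[C:12]N.[H]/N=[CH:13]\[N:4](N)N` and then `[H]/[N:10]=[CH:14]/C[CH:8](O)[CH2:11][NH2:3]>>O[CH:8]1C[CH:14]1[NH2:10].[NH:3]=[CH2:11]`. I take them in that order and call them the first reaction and the second reaction. Carbon, nitrogen and hydrogen make up everything in the first reaction, and the second reaction adds one hydroxy oxygen.

The first reaction starts from one open-chain molecule, three carbons carrying six nitrogens. Its backbone is a carbon-carbon double bond between C6 and C12. Each of those two carbons bears an amino group. C6 also bears C13, an imine carbon with one hydrogen on it and a double bond to a nitrogen that has one hydrogen of its own. C12 also bears N4, and N4 is joined to two amino nitrogens. Four bonds change between the two sides of the arrow. N4-C13 forms. C6-C13 breaks. N4-C12 breaks. C12-C6 rises to a triple bond. Seen as one move, the imine arm comes off C6, N4 comes off C12, and those two ends join each other in the same step. The two carbons that remain keep their amino groups and end up as an alkyne, `N[C:6]#[C:12]N`, with two carbons and two nitrogens. The other product, `[H]/N=[CH:13]\[N:4](N)N`, holds one carbon and four nitrogens: the imine arm is now bonded to N4, which still has its two amino groups. At the saddle point N4, C13, C6 and C12 form a ring of four atoms. Nothing happens at any hydrogen: nine nitrogen-hydrogen bonds and one carbon-hydrogen bond stand on the left of the arrow, and the same ten stand on the right. What is new at the end is a triple bond between two carbons and a bond from an imine carbon straight to a nitrogen.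

Each barrier is counted from the minimum at the reactant end of the path; all stand at ωB97M-V/def2-TZVP on geometries from B3LYP-D3(BJ)/def2-SVP in the gas phase. Zero-point and thermal terms come from a frequency calculation at B3LYP-D3(BJ)/def2-SVP, at 298.15 K. From electronic energy to free energy, the first reaction's barrier in kcal/mol reads 82.0 (electronic energy), 79.2 (zero-point energy added), 79.1 (enthalpy), 79.5 (free energy, harmonic, 1 atm), 79.3 (free energy, low modes after Grimme, 1 M).

The second reaction also starts from one open chain, this time four carbons long with a nitrogen at each end. At one end stands an imine, N10 double-bonded to C14, with one hydrogen on each of the two. Next along the chain comes an unlabelled methylene, then C8 with a hydroxy group and one hydrogen, then the methylene C11. At the other end is the amino nitrogen N3, and H3 is one of its two hydrogens. Six bonds change here. C8-C14 forms. N10-H3 forms. C8-C11 breaks. N3-H3 breaks. C11-N3 rises to a double bond. C14-N10 drops to a single bond. Going round the chain, the amino end comes away as the small imine `[CH2:11]=[NH:3]`, while H3 crosses to the old imine nitrogen. C8 bonds to C14 across the unlabelled methylene, and those three carbons make a three-membered ring. That ring is the other product, `[NH2:10][CH:14]1C[CH:8]1O`, a cyclopropane with a hydroxy group on C8 and an amino group on C14. At the saddle point H3, N3, C11, C8, C14 and N10 form a ring of six atoms. The left of the arrow holds six carbon-hydrogen bonds, three nitrogen-hydrogen bonds and one oxygen-hydrogen bond, ten in all. The right holds ten as well, with one of them now on a different nitrogen.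

Set beside each other, the two drawings repeat some things and part on others. Each reaction cuts one chain into two molecules, and each leaves a new multiple bond in a product: a carbon-carbon triple bond in the first reaction, a carbon-nitrogen double bond in the second reaction. In the first reaction a nitrogen trades one carbon partner for another, and every product is an open chain. In the second reaction a carbon trades one carbon partner for another, a hydrogen trades one nitrogen for the other, and a product carries a ring. The reacting atoms form a ring of four in the first reaction and a ring of six in the second reaction. Both reactants carry ten bonds to hydrogen, but they differ in kind: nine of the first reaction's ten are on nitrogen, three of the second reaction's. The hydroxy group of the second reaction has no counterpart in the first reaction.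

For the second reaction, in kcal/mol: 82.3 in electronic energy, 78.0 with zero-point energy, 77.8 as an enthalpy, 78.2 as a free energy (harmonic, 1 atm), 78.3 as a free energy (low modes after Grimme, 1 M).

Every atom in both reactants is drawn neutral. Moving the standard state from 1 atm to 1 M leaves both free-energy barriers as they are: in each reaction one species goes in and one saddle point comes out. The low modes' treatment after Grimme moves the first reaction's barrier by -0.2 and the second's by +0.1 kcal/mol in the last step, apart from the standard state.

Read off the two drawings side by side, in the second reaction a hydrogen is among the atoms whose bonds form or break, in the first reaction none is; both start from one molecule and end as more than one; the two are paired because their electronic barriers lie within 5.0 kcal/mol, their heavy atoms within three, they share no molecule and are not of one class. The two barriers lie within 1.0 kcal/mol of each other at both ends of the series, in electronic energy and in free energy (low modes after Grimme, 1 M). Zero-point energy gives +1.5, the step to enthalpy +0.1, the step to free energy 0.0 and the last step -0.3 kcal/mol to the first reaction's barrier less the second's: in sum +1.3 kcal/mol, from -0.3 kcal/mol in electronic energy to +1.0 kcal/mol in free energy (low modes after Grimme, 1 M); a plus raises the first reaction's barrier against the second's. Of the four steps zero-point energy moves the gap most; that step leads in 81 of every 100 pairs of this kind (a hydrogen at the changing bonds in one reaction alone; both from one molecule to more than one) drawn as this one is, computed alike, in which one step leads at all. Zero-point energy shifts the second reaction's barrier by -4.3 and the first reaction's by -2.8 kcal/mol; 1.5 kcal/mol lies between the two steps, and the lower one is the second reaction's.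

N3-H3, which breaks, sits on the amino group at the open end of the second reaction's chain. In the computed structures, above 2,500 cm-1 the first reaction has ten modes in the reactant and ten at the saddle point, the second ten and nine; in both the first count equals the number of bonds to hydrogen atoms; the second reaction has one such mode fewer at its saddle point and one bond to hydrogen that breaks, N3-H3; the first reaction has none fewer and none that breaks. Taking the stretches of those bonds to hydrogen and then everything else in each molecule, of the two zero-point steps the modes above 2,500 cm-1 give -0.8 in the first reaction and -4.8 kcal/mol in the second, 4.0 kcal/mol apart, the lower in the second reaction; all other modes together give -2.0 in the first and +0.5 kcal/mol in the second. One hydrogen changes partners in the second reaction as drawn, from one nitrogen to the other: in this pair, as in 82 of 100 of its kind, the lower zero-point step is that of the reaction with a hydrogen among the atoms whose bonds form or break; here every pair of the kind is counted, whichever step leads, and only the two zero-point steps are compared. The modes above 2,500 cm-1 are the stretches of the bonds to hydrogen; in the second reaction the hydrogen whose bond breaks has no such stretch at the saddle point, and that stretch's zero-point energy comes off the barrier; all other modes together take back 2.5 kcal/mol of the 4.0 kcal/mol that the modes above 2,500 cm-1 put between the two zero-point steps.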